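Student: How close can one get to the barrier and the transition state of this ring opening with nothing but the drawn structures?

Let us take that question through one concrete attempt. A forecaster was shown the reaction `[H]/N=[C:3]1\[C-:7](O)[C@@H:9](O)[NH2+:4]1>>[H]/N=[C:3](\[C:7](O)=[CH:9]/O)[NH2:4]`, the bonds that change, and the method and medium of the calculation. It was shown no energy, no length and no bond order.

Begin with what the drawing itself says. The reactant `[H]/N=[C:3]1/[NH2+:4][C@H:9](O)[C-:7]1O` is a ring of four atoms: C3, C7, C9 and N4. C7 carries a formal negative charge and a hydroxyl group. N4 carries a formal positive charge and two hydrogens. C9 carries the other hydroxyl group, and C3 carries the imine nitrogen outside the ring. In the product `[H]/N=[C:3]([NH2:4])\[C:7](O)=[CH:9]/O` the ring is gone and both formal charges are gone with it. N4-C9 breaks. C7-C9 rises to a double bond. N4 ends as a neutral amino group on C3.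

Now the reasoning of the forecast. The forecaster pictured the lone pair on C7 pushing toward C9 while the electron pair of the breaking bond retreated onto N4. It reasoned that cancelling two opposite charges and opening a small ring in a single motion should give the step a strong drive toward product. The forecaster thought that the two hydroxyl groups and the imine would help the motion along. It argued, mistakenly, that the lone pair on C7 should already be aligned with the breaking bond; in fact that lone pair points out of the plane of the ring, while the bond lies in that plane. The forecaster held that a charge-separated reactant in the gas phase would sit high in energy. From this it expected an early transition state, with the breaking bond stretched only slightly beyond an ordinary single bond. It also expected the climb to be small.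

Then comes the calculation, geometry first. The path runs in one stage. The four ring atoms are the reacting atoms at the saddle point. The calculation gives N4-C9 measuring 1.55 Å at the reactant end of the path and N4-C9 measuring 1.95 Å at the transition state.

How far has the bond gone electronically? A convention is needed here: by bond order is meant the Wiberg bond order in the IAO basis, by charge the IAO charge, at B3LYP-D3(BJ)/def2-SVP. The calculation gives an N4-C9 bond order of 0.48 at the transition state, and N4-C9 stands at 43% of its change in bond order. Around the rest of the ring it gives a C7-C9 bond order of 1.18, a C7-C3 bond order of 1.25 and a C3-N4 bond order of 0.89. The nitrogen that takes up the electron pair carries -0.26 e on N4 at the reactant end of the path and -0.39 e on N4 at the transition state. For the carbon it leaves, the calculation gives 0.18 e on C9 at the reactant end of the path and 0.20 e on C9 at the transition state.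

Now the energies, and again a convention: unless something else is named, an energy here is an electronic energy at M06-2X/def2-TZVP on geometries from B3LYP-D3(BJ)/def2-SVP in the gas phase, and a barrier is counted from the minimum at the reactant end of the path. For the whole step the calculation gives a reaction energy of -48.1 kcal/mol in electronic energy between the minima at the two ends of the path at M06-2X/def2-TZVP//B3LYP-D3(BJ)/def2-SVP in the gas phase. For the climb, the calculation finds that the same saddle point gives a barrier in electronic energy above the minimum at the reactant end of the path in the gas phase of 12.1 kcal/mol at B3LYP-D3(BJ)/def2-SVP, 14.7 kcal/mol at ωB97M-V/def2-TZVP and 16.0 kcal/mol at M06-2X/def2-TZVP.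

That leaves the verdicts, one for each guess. On the stretched bond, the blind forecast of 1.80 Å for N4-C9 at the transition state came out 0.15 Å too short, which counts as a hit. On where the saddle point lies along the path, the blind forecast that the transition state would be early does not hold: the transition state is central. On the height of the climb, the blind forecast of 6.0 kcal/mol for the barrier in electronic energy above the minimum at the reactant end of the path at M06-2X/def2-TZVP//B3LYP-D3(BJ)/def2-SVP in the gas phase came out 10.0 kcal/mol too low.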